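The two paths discussed here share their starting point and the kind of ring they build. They begin from the same pair of molecules, `Cl[C:6]#[N+:5][N-:7]c1ccccc1` and `Fc1cccc([C:1]#[CH:8])c1`, and each ends in a five-membered ring made of C1, C6, N5, N7 and C8. In the chain molecule, C6 carries the chlorine atom and is triple-bonded to N5, which bears the positive formal charge; N7 bears the negative formal charge and the phenyl group. In the alkyne, C1 carries the fluorophenyl ring, making it the substituted carbon, and C8 carries hydrogen. Each path joins the two ends of the chain, C6 and N7, to the two alkyne carbons, and each forms two bonds.

The fork lies in the pairing. On the substituted carbon at carbon path, drawn as `Cl[C:6]#[N+:5][N-:7]c1ccccc1.Fc1cccc([C:1]#[CH:8])c1>>Fc1cccc(-[c:1]2[c:6](Cl)[n:5][n:7](-c3ccccc3)[cH:8]2)c1`, C6-C1 forms and N7-C8 forms. The product is `Fc1cccc(-c2cn(-c3ccccc3)nc2Cl)c1`, where the carbon bearing the fluorophenyl ring is bonded to the carbon bearing chlorine. On the substituted carbon at nitrogen path, drawn as `Cl[C:6]#[N+:5][N-:7]c1ccccc1.Fc1cccc([C:1]#[CH:8])c1>>Fc1cccc(-[c:1]2[n:7](-c3ccccc3)[n:5][c:6](Cl)[cH:8]2)c1`, C6-C8 forms and N7-C1 forms. The product is `Fc1cccc(-c2cc(Cl)nn2-c2ccccc2)c1`, where the carbon bearing the fluorophenyl ring is bonded to the nitrogen bearing phenyl. Three questions stay open. How far have the new bonds come at each transition state? How high is each barrier? And what distinguishes the two transition states?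

Take the substituted carbon at carbon path. Its reacting atoms form a ring of five atoms, and the optimised structure has lengths of 2.38 Å for C6-C1 and 2.42 Å for N7-C8 at the transition state of the substituted carbon at carbon path. By bond order is meant the Wiberg bond order in the IAO basis, at B3LYP-D3(BJ)/def2-SVP. In those terms, on average the two forming bonds stand at 14% of their change in bond order at the transition state of the substituted carbon at carbon path. As for the balance between the pair, C6-C1 and N7-C8 are about equally far along at the transition state of the substituted carbon at carbon path.

The substituted carbon at nitrogen path also has a ring of five reacting atoms, here with lengths of 2.34 Å for C6-C8 and 2.75 Å for N7-C1 at the transition state of the substituted carbon at nitrogen path. By bond order, on average the two forming bonds stand at 11% of their change in bond order.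

The energies come next. Barriers are counted from the separated molecules; unless something else is named they are given in electronic energy, in the gas phase, at ωB97M-V/def2-TZVP//B3LYP-D3(BJ)/def2-SVP. In the calculation, going from the substituted carbon at carbon path to the substituted carbon at nitrogen path lowers the barrier in electronic energy above the separated molecules at ωB97M-V/def2-TZVP//B3LYP-D3(BJ)/def2-SVP in the gas phase by 3.2 kcal/mol, from 5.3 kcal/mol to 2.1 kcal/mol. On these barriers, the substituted carbon at nitrogen path is favoured over the substituted carbon at carbon path, of the paths computed.

What separates the two transition states? Their place along the path is the natural starting question, and the transition state is early in both paths. Set side by side, the mean share of their change in bond order that the two forming bonds have made at the transition state of the substituted carbon at carbon path, 14%, and that at the transition state of the substituted carbon at nitrogen path, 11%, are about the same. How evenly does each path build its pair of bonds? Here the synchronicity at the transition state of the substituted carbon at carbon path, 0.94, is larger than that at the transition state of the substituted carbon at nitrogen path, 0.65.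

The two products remain to be compared, and the reaction energy in electronic energy between the separate, relaxed molecules of the two sides at ωB97M-V/def2-TZVP//B3LYP-D3(BJ)/def2-SVP in the gas phase on the substituted carbon at carbon path, -116.2 kcal/mol, and that on the substituted carbon at nitrogen path, -116.2 kcal/mol, are about the same. A second pair of barriers stands beside the first: the barrier in electronic energy above the separated molecules at B3LYP-D3(BJ)/def2-SVP in the gas phase on the substituted carbon at nitrogen path, -3.1 kcal/mol, is lower than that on the substituted carbon at carbon path, 1.7 kcal/mol.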